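`[CH2:3]1[N:1]([CH2:4][C@H]([C@@H](Nc2nc(ccn2)-n2c3ccccc3nc2)C)CC1)[C:5](=[O:6])[NH:2][CH3:7]`

The part that moves is the bond C5-N1, between the carbonyl carbon of a urea and the nitrogen of a piperidine ring, in this molecule: `[CH2:3]1[N:1]([CH2:4][C@H]([C@@H](Nc2nc(ccn2)-n2c3ccccc3nc2)C)CC1)[C:5](=[O:6])[NH:2][CH3:7]`. N1 carries the ring methylenes C3 and C4, and C5 carries O6 and the methylamino nitrogen N2. What happens here is a rotation about the carbon-nitrogen bond of a urea. Start and end share the drawing and differ only in which ring methylene stands beside the oxygen. The origin of the energies and coordinates is OrbMol v2 (a neural network potential).

The forecaster began from the competition at the carbonyl, reasoning that N2 also donates into it, which leaves C5-N1 with weaker partial double-bond character than in a simple amide and puts the barrier well below an amide's value. At the saddle it pictured the ring plane standing about perpendicular to the urea plane, with N1 pyramidalized and its lone pair out of conjugation. N2 was then to donate more strongly, its bond to C5 tightening a little and partly repaying the lost resonance. Strain between the ring methylenes and the methylamino group in the planar urea was also to ease at the saddle, trimming the barrier further. It judged the two ends about equal in energy, since C3 and C4 are both methylenes and the substituted side chain sits beyond C4, though a weak hydrogen bond from the urea to that chain could shift the balance a little. It expected the axis to stretch toward a single bond between a pyramidal amine nitrogen and a carbonyl carbon.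

The measure is gas-phase electronic energy, from the starting minimum, except where stated. The rotation passes a saddle point 7.5 kcal/mol above the start in electronic energy and carries a free energy barrier of 7.9 kcal/mol at 298 K (low modes treated after Grimme). The path was followed from a single initial conformer. On the barrier in electronic energy the forecaster gave 11.5 kcal/mol, which is 4.0 kcal/mol too high. End minus start comes to 0.2 kcal/mol in electronic energy, and the two count as level. In free energy at 298 K the end lies at -0.1 kcal/mol against the start.

The geometry follows the turn. The side of O6 is held by C4 in the first minimum and by C3 in the second minimum. The torsion angle O6-C5-N1-C3 is about 160° in the first minimum, 60° in the transition state and about 5° in the second minimum. The dihedral angle O6-C5-N1-C4 goes from about 10° through -65° at the saddle to about -165°. At the saddle point C4 and C3 straddle the carbonyl plane and lean toward O6. Just one of the two ways over the top was followed. C5-N1 is 1.38 Å in the first minimum, 1.44 Å in the transition structure and 1.37 Å in the second minimum. For the axis at the transition state the forecast was 1.46 Å, 0.02 Å too long. The angle sum at N1 is 353° in the first minimum, about 335° at the transition state and 359° in the second minimum. C5-O6 is 1.22 Å at all three points. In the first minimum the departure from flat about N2-C5 is about 10°, at the saddle point about 0°, in the second minimum about 10°. The potential approximates ωB97M-V with def2-TZVPD.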